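`[CH:4]#[N+:9][O-:5].CO[C:2]1=[CH:3]C(=O)CCC1`

Student: When somebody quotes a barrier for this cycloaddition, how does that number depend on the level chosen for the energy?

Tutor: Begin with the ring in which the bonds change. At the saddle point the reacting atoms form a ring of five atoms: C4, N9 and O5 from `[CH:4]#[N+:9][O-:5]`, and C3 and C2 from `CO[C:2]1=[CH:3]C(=O)CCC1`. Read the drawn structures. In the small partner, C4 carries a hydrogen and is triply bonded to N9, which holds a formal positive charge, and O5 at the other end holds the formal negative charge. In the ring partner, C2 bears the methoxy group and is doubly bonded to C3, and C3 stands next to the carbonyl carbon. Two bonds form: C4-C3 forms, and O5-C2 forms. C3-C2 drops to a single bond and C4-N9 drops to a double bond, as the product `CO[C@@:2]12CCCC(=O)[C@@H:3]1[CH:4]=[N:9][O:5]2` shows. In that product C2 has become a ring-fusion carbon that holds both the methoxy oxygen and O5.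

Now to the energies, and here a convention is needed. Note that what follows is electronic energy at B3LYP-D3(BJ)/def2-SVP in the gas phase wherever nothing else is named, with each barrier counted from the separated molecules. That is also the level at which the saddle point and the minima on both sides were optimised; every other level is a single point on those geometries. How high is the barrier at the geometry's own level? The calculation finds a barrier of 9.9 kcal/mol in electronic energy above the separated molecules at B3LYP-D3(BJ)/def2-SVP in the gas phase. And how does the product side stand against the starting side? The same calculation yields a reaction energy in electronic energy between the separate, relaxed molecules of the two sides at B3LYP-D3(BJ)/def2-SVP in the gas phase that comes to -36.1 kcal/mol.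

What does each of the other levels give for this saddle point? Take them by name, one after another. Keeping the first name and changing the basis set, we obtain a barrier of 12.5 kcal/mol in electronic energy above the separated molecules at B3LYP-D3(BJ)/def2-TZVP//B3LYP-D3(BJ)/def2-SVP in the gas phase. As for the shift, set against B3LYP-D3(BJ)/def2-SVP, B3LYP-D3(BJ)/def2-TZVP//B3LYP-D3(BJ)/def2-SVP raises the barrier, counted from the separated molecules, by 2.5 kcal/mol, both in electronic energy in the gas phase. The next name, with the starting basis set, gives a barrier of 10.5 kcal/mol in electronic energy above the separated molecules at PBE0-D3(BJ)/def2-SVP//B3LYP-D3(BJ)/def2-SVP in the gas phase. Here set against B3LYP-D3(BJ)/def2-SVP, PBE0-D3(BJ)/def2-SVP//B3LYP-D3(BJ)/def2-SVP moves the barrier, counted from the separated molecules, by 0.5 kcal/mol, which counts as about the same, both in electronic energy in the gas phase. With the other basis set the result is a barrier of 12.6 kcal/mol in electronic energy above the separated molecules at PBE0-D3(BJ)/def2-TZVP//B3LYP-D3(BJ)/def2-SVP in the gas phase. For this level, set against B3LYP-D3(BJ)/def2-SVP, PBE0-D3(BJ)/def2-TZVP//B3LYP-D3(BJ)/def2-SVP raises the barrier, counted from the separated molecules, by 2.7 kcal/mol, both in electronic energy in the gas phase. The last name comes with two basis sets as well. One of them has a barrier of 14.3 kcal/mol in electronic energy above the separated molecules at ωB97X-D/6-311+G(d,p)//B3LYP-D3(BJ)/def2-SVP in the gas phase. Its shift is this: set against B3LYP-D3(BJ)/def2-SVP, ωB97X-D/6-311+G(d,p)//B3LYP-D3(BJ)/def2-SVP raises the barrier, counted from the separated molecules, by 4.3 kcal/mol, both in electronic energy in the gas phase. The other has a barrier of 16.4 kcal/mol in electronic energy above the separated molecules at ωB97X-D/def2-TZVP//B3LYP-D3(BJ)/def2-SVP in the gas phase. In that last case, set against B3LYP-D3(BJ)/def2-SVP, ωB97X-D/def2-TZVP//B3LYP-D3(BJ)/def2-SVP raises the barrier, counted from the separated molecules, by 6.4 kcal/mol, both in electronic energy in the gas phase. Outside that comparison, ωB97M-V/def2-TZVP, which benchmarks usually find more accurate, gives this step a barrier of 14.3 kcal/mol and a reaction energy of -44.4 kcal/mol on the same geometries.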